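`CC(C)[N:9]=[N+:6]=[N-:8].C/[CH:4]=[CH:1]/OC(F)(F)F`

Look at the two partners and read off what sits on each reacting atom. In the azide, N9 carries the isopropyl group and is joined to N6, the central nitrogen with the formal positive charge; N8 stands at the open end of the chain with the formal negative charge and carries no substituent. In the alkene, C4 bears a methyl group and one hydrogen, and C1 bears one hydrogen and the oxygen of the trifluoromethoxy group. So the two ends of the double bond carry different groups, and the two ends of the azide chain differ as well.

Here is the step as drawn: `CC(C)[N:9]=[N+:6]=[N-:8].C/[CH:4]=[CH:1]/OC(F)(F)F>>CC(C)[N:9]1[N:6]=[N:8][C@@H:1](OC(F)(F)F)[C@@H:4]1C`. As drawn, from left to right, this step is a 1,3-dipolar cycloaddition of an azide to an alkene.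

Now compare the two sides, atom by atom. In the product, N9 is bonded to C4 and N8 is bonded to C1, so two bonds form, N9-C4 and N8-C1. The product holds a ring of five atoms, with the isopropyl group on N9, the methyl group on C4 and the trifluoromethoxy group on C1. C4-C1 drops to a single bond, and N9-N6 drops to a single bond as well. The double bond of the new ring lies between N6 and N8.

For the path itself you need the calculation. Unless something else is named, an energy here is an electronic energy at B3LYP-D3(BJ)/def2-SVP in the gas phase and a barrier is counted from the complex of the two partners. As for the bonds, bond orders are Wiberg bond orders in the IAO basis and charges are IAO charges.

Now follow the path. Take the two forming bonds, N9-C4 and N8-C1, near the start of the stretch. Once 3% of the stretch of the path in which the bonds change lies behind, the electronic energy at B3LYP-D3(BJ)/def2-SVP in the gas phase has come to 12.0 kcal/mol above the complex of the two partners; N9-C4 measures 2.47 Å (bond order 0.06), N8-C1 measures 2.62 Å (0.05).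

How high is the barrier? The climb comes out as a 21.6 kcal/mol barrier above the complex of the two partners, in electronic energy at B3LYP-D3(BJ)/def2-SVP in the gas phase. Beside it stands a 26.8 kcal/mol barrier above the complex of the two partners, in electronic energy at ωB97M-V/def2-TZVP//B3LYP-D3(BJ)/def2-SVP in the gas phase.

Where does the transition state lie? 44% of the stretch of the path in which the bonds change lies before the transition state. Is that early or late? Early or late is judged here by the bond orders: on average the two forming bonds have come 35% of their way at the transition state (early under 40%, late over 60%), which makes it early; the place on the way, in per cent of the stretch, is a second measure.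

Do N9-C4 and N8-C1 change together or one after the other? Along the path N8-C1 and N9-C4 change together. And how do the two stand at the transition state? At the transition state, N8-C1 and N9-C4 are about equally far along. Where on the stretch does each bond reach the middle of its change? N9-C4 has made half of its change by 55% of the stretch of the path in which the bonds change, and N8-C1 has made half of its change by 54% of that stretch. The path has a single stage.

Turn once more to N9-C4 and N8-C1, now at the close of the stretch. Once 100% of the stretch of the path in which the bonds change lies behind, the electronic energy at B3LYP-D3(BJ)/def2-SVP in the gas phase has come to 13.5 kcal/mol below the complex of the two partners; N9-C4 measures 1.58 Å (bond order 0.90), N8-C1 measures 1.54 Å (0.95). From the point at 100% of that stretch the energy has 8.3 kcal/mol yet to fall to the minimum at the product end of the path. The calculation gives a reaction energy of -21.8 kcal/mol between the minima at the two ends of the path, in electronic energy at B3LYP-D3(BJ)/def2-SVP in the gas phase.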